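`CCC[C@H:4]1[CH2:3][C:8](=O)[O:7]1`

Start with the bonds C3-C8 and C4-O7, the two that have to break, and read them off the reaction as drawn: `CCC[C@H:4]1[CH2:3][C:8](=O)[O:7]1>>CCC[CH:4]=[CH2:3].O=[C:8]=[O:7]`. As drawn, from left to right, this step is a loss of carbon dioxide from a beta-lactone ([2+2] cycloreversion to an alkene). What are you looking at on the left? It is one molecule with a ring of four atoms: C4, C3, C8 and O7, closed by the bond from O7 to C4. C8 is the carbonyl carbon, joined to C3 and O7 and double-bonded to an oxygen that stands outside the ring and bears no label. O7 and C8 are the ester group of the lactone, held within the ring. What sits at the other two ring atoms? C3 is a methylene, with two hydrogens and no substituent. C4 bears one hydrogen and a propyl chain, and it is the stereocentre of the molecule. Now, which bonds change? C3-C8 breaks and C4-O7 breaks, and these are opposite edges of the ring, so one molecule becomes two. Does a bond form between atoms that were apart? No: the two remaining ring bonds stay, and each gains order. C3-C4 rises to a double bond, with C4 keeping its hydrogen and its propyl chain and C3 now a terminal methylene. O7-C8 rises to a double bond, and C8 leaves with O7 and the unlabelled oxygen as carbon dioxide. The stereocentre at C4 is gone in the alkene. Electronic energies in the gas phase, barriers from the reactant at its lowest located minimum; both levels on geometries from B3LYP-D3(BJ)/def2-SVP. At M06-2X/def2-TZVP this step's barrier is 41.4 kcal/mol, at ωB97M-V/def2-TZVP 40.5 kcal/mol: a move by -0.9 kcal/mol. The class's own record, 166 steps computed alike: a median move of -0.6 kcal/mol, eight of ten from -1.2 kcal/mol to 0.0 kcal/mol: this step lies inside that span. Add the class's median to a barrier at M06-2X/def2-TZVP: in eight of ten or more of these steps the sum lay within 0.6 kcal/mol of the barrier at ωB97M-V/def2-TZVP; on a next step of the class allow for as much. Tried on this step: 40.8 kcal/mol expected, 40.5 kcal/mol found at ωB97M-V/def2-TZVP: off by 0.3 kcal/mol, inside the allowance.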